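`C[Si](C)(C)[N:8]=[N+:2]=[N-:7].COC[CH:1]=[CH2:4]>>COC[C@H:1]1[N:7]=[N:2][N:8]([Si](C)(C)C)[CH2:4]1`

`C[Si](C)(C)[N:8]=[N+:2]=[N-:7].C[CH:1]=[CH2:4]>>C[Si](C)(C)[N:8]1[N:2]=[N:7][C@@H:1](C)[CH2:4]1`

The two reactions drawn here belong to one class: read from left to right, each is a 1,3-dipolar cycloaddition of an azide to an alkene.

The two structures differ at one position: the group on C1 is methoxymethyl in the methoxymethyl member and methyl in the methyl member. The rest of the drawing is common to both. The azide in each reaction is trimethylsilyl azide, a chain of three nitrogens, N8, N2 and N7, with silicon on the terminal atom N8, a formal plus charge on N2 and a formal minus charge on N7. The alkene has its double bond between C1 and C4; C4 is a methylene end, and C1 bears one hydrogen and the varied group. In the methoxymethyl member that group is a methylene joined to the oxygen of a methoxy group, and the alkene is allyl methyl ether; in the methyl member the alkene is propene. In both reactions two bonds form, N8-C4 and N7-C1, and none is drawn as breaking. N8-N2 drops to a single bond, and C4-C1 drops to a single bond. The varied group stands directly on C1, an atom that gains a bond. Each product is a five-membered ring of C1, N7, N2, N8 and C4, with N2 and N7 joined by a double bond, the trimethylsilyl group on N8 and the varied group on C1.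

The numbers compared are barriers at B3LYP-D3(BJ)/def2-SVP in the gas phase; both kinds of energy rest on the geometries computed at B3LYP-D3(BJ)/def2-SVP, and the harmonic frequencies are computed there too; a gap is called only where it is larger than 1.0 kcal/mol; the zero of both barriers is the separated molecules; for the free energies every molecule counts as an ideal gas at 1 atm and 298.15 K; at the saddle point the two molecules move as one: of two molecules' translation and rotation only one molecule's is left, and the free energy counts that loss where the electronic energy does not.

In electronic energy, the methoxymethyl member has a barrier of 16.6 kcal/mol and the methyl member one of 17.8 kcal/mol: the methoxymethyl member has the lower barrier, by 1.2 kcal/mol.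

The methoxymethyl member's barrier stands at 30.2 kcal/mol and the methyl member's at 30.9 kcal/mol in free energy: the two lie 0.7 kcal/mol apart, too close to call.

The barriers move by +13.6 kcal/mol for the methoxymethyl member and by +13.1 kcal/mol for the methyl member between electronic energy and free energy; the gap, the methyl member's barrier less the methoxymethyl member's, goes from +1.2 kcal/mol to +0.7 kcal/mol: a move of 0.5 kcal/mol.

Over 490 counted pairs, made of 505 reactions of this class, the median size of a barrier's move is 13.8 kcal/mol, that of a gap's move 0.5 kcal/mol; 1.0 kcal/mol or less is the move of eight gaps in ten; where the gap is called in electronic energy, in 278 pairs, the order holds in free energy in 222, turns in none and is too close to call in 56; this pair is one of those counted.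

As for a further pair of this class, the gap in free energy is estimated as the gap in electronic energy, plus or minus 1.0 kcal/mol in eight cases of ten; against a gap's 0.5 kcal/mol, a barrier's own median move is 13.8 kcal/mol: twice as much or more; how true the harmonic treatment is lies outside these numbers.

Here the gap moves by 0.5 kcal/mol, which is within the allowance of 1.0 kcal/mol; the order of the two is called in electronic energy and too close to call in free energy.

How often such an estimate holds was counted on some computed cases of the class; for further cases it may hold less often.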